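The question is how high the barrier stands for the exchange `C=[CH2:7].[H]/N=[CH:9]\[N:1](N)O>>N=[CH2:9].C=[CH:7][N:1](N)O`, and what its transition state looks like.

The forecaster could see the structures, the bonds that change, the level and the medium, and it saw no number of the calculation. Reading the drawing comes first. Partner A is `C=[CH2:7]`, which bears H7 and C7, and partner B is `[H]/N=[CH:9]\[N:1](N)O`, which bears N1 and C9. C7 is a carbon of the double bond of partner A, and C9 is the carbon of the double bond to nitrogen in partner B. N1 carries an amino group and a hydroxyl group. C7-H7 breaks and C9-H7 forms, while N1-C9 breaks and N1-C7 forms. On the product side N1 stands on C7 with both of its groups, and C9 carries the former H7 in the place of N1. The reacting atoms C7, H7, C9 and N1 form a ring of four atoms at the transition state.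

From these structures the forecaster reasoned that a thermal exchange of a hydrogen and a heavy atom across a four-membered array would be electronically disfavoured. It expected a barrier above anything found for a pericyclic process through a wider ring. The forecaster argued that the amino and hydroxyl groups should make N1 rich in electrons and weaken N1-C9 somewhat. It concluded that this should soften the barrier a little. In the forecaster's view partner A would offer no stabilisation. The forecaster judged the energy balance of the step to be roughly even. It reasoned that conjugation of N1 into the new alkene would partly repay the conjugation lost at C9. It inferred that such a balanced exchange should pass through a central transition state. The forecaster pictured N1-C7 and N1-C9 stretched to similar lengths. It expected N1-C9 to be slightly the shorter of the two, since that bond should keep partial double-bond character.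

Now the calculation. The path has a single stage, and its saddle point carries a single imaginary frequency of 1075i cm-1. How high is the climb to it? Energies are given in electronic energy at ωB97M-V/def2-TZVP//B3LYP-D3(BJ)/def2-SVP in the gas phase, unless something else is named, and a barrier is counted from the separated molecules. The climb comes out at one stage of the treatment as a barrier in electronic energy above the separated molecules at B3LYP-D3(BJ)/def2-SVP in the gas phase that comes to 79.0 kcal/mol. The second value is a barrier in electronic energy above the separated molecules at ωB97M-V/def2-TZVP//B3LYP-D3(BJ)/def2-SVP in the gas phase that comes to 86.2 kcal/mol. The blind forecast of 62.0 kcal/mol for the barrier in electronic energy above the separated molecules at ωB97M-V/def2-TZVP//B3LYP-D3(BJ)/def2-SVP in the gas phase came out 24.2 kcal/mol too low. The step as a whole comes with a reaction energy in electronic energy between the separate, relaxed molecules of the two sides at ωB97M-V/def2-TZVP//B3LYP-D3(BJ)/def2-SVP in the gas phase that comes to 7.5 kcal/mol. At this level the step is more uphill than the roughly even balance that the forecaster expected.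

What does reshaping the partners cost? Here the electronic distortion energy of partner B at B3LYP-D3(BJ)/def2-SVP in the gas phase, 27.8 kcal/mol, is smaller than that of partner A, 62.8 kcal/mol. The two distorted partners then meet with an electronic interaction energy of -11.5 kcal/mol between the two distorted partners at the transition state at B3LYP-D3(BJ)/def2-SVP in the gas phase.

Next come the two bonds at N1. The optimised structure has an N1-C7 distance of 1.40 Å at the product end of the path and an N1-C7 distance of 1.50 Å at the transition state. The forecast of 1.95 Å for N1-C7 came out 0.45 Å too long. The bond to C9 shows an N1-C9 distance of 1.41 Å at the reactant end of the path and an N1-C9 distance of 1.62 Å at the transition state. The forecast of 1.90 Å for N1-C9 came out 0.28 Å too long. The guess that N1-C9 would be the shorter of the two bonds at the transition state does not hold.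

The two bonds to H7 remain. The path has a C7-H7 distance of 1.09 Å at the reactant end of the path and a C7-H7 distance of 1.47 Å at the transition state. On the other side of the ring stands a C9-H7 distance of 1.58 Å, with a C9-H7 distance of 1.11 Å at the product end of the path. Which bonds carry the motion over the top? C7-H7 makes up 53% of the stretching of the four forming and breaking bonds in the imaginary mode, and C9-H7 makes up 46% of the stretching of the four forming and breaking bonds in the imaginary mode.

Where does the charge go? Charges are IAO charges and bond orders are Wiberg bond orders in the IAO basis, at B3LYP-D3(BJ)/def2-SVP. The orbitals come first: the gap from the HOMO of partner B to the LUMO of partner A at B3LYP-D3(BJ)/def2-SVP, 6.8 eV, is smaller than the gap from the HOMO of partner A to the LUMO of partner B at B3LYP-D3(BJ)/def2-SVP, 7.8 eV. Partner B has given up 0.20 e of charge at the transition state, and partner A has taken up 0.20 e of charge at the transition state. At the migrating atom the calculation has H7 with a charge of 0.14 e at the reactant end of the path and H7 with a charge of -0.02 e at the transition state. At the nitrogen it has N1 with a charge of 0.01 e at the reactant end of the path and N1 with a charge of 0.23 e at the transition state.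

How far has each bond come? In the ring, the bond order of N1-C7 at the transition state, 0.87, is larger than that of C9-H7, 0.33, and the bond order of C7-H7 at the transition state, 0.43, is smaller than that of N1-C9, 0.69. N1-C7 has made 79% of its change in bond order at the transition state, and C7-H7 has made 55% of its change in bond order. C9-H7 has made 35% of its change in bond order, and N1-C9 has made 35% of its change in bond order. Along the path C7-H7 and C9-H7 change together. Along the path C7-H7 lags behind N1-C7, and along the path N1-C9 lags behind N1-C7. On average the four forming and breaking bonds stand at 51% of their change in bond order at the transition state, and the structure has a synchronicity of 0.79 at the transition state. The blind forecast that the transition state would be central holds: this is a central transition state.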